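`CO[C-:1]([CH:7]=[CH2:5])[N+:2]#[C:9]C>>CO[C:1]1=[CH:7][CH2:5][C:9](C)=[N:2]1`

`C[C:9]#[N+:2][C-:1](c1cccc(Cl)c1)[CH:7]=[CH2:5]>>C[C:9]1=[N:2][C:1](c2cccc(Cl)c2)=[CH:7][CH2:5]1`

The two reactions shown share their class: either one, taken from left to right as drawn, is a 1,5-electrocyclisation of a C-vinyl nitrile ylide.

One swap separates the two: the group on C1 is a methoxy group in the methoxy member and a 3-chlorophenyl group in the 3-chlorophenyl member. On the left-hand side, both members are open-chain nitrile ylides, drawn with a negative charge on C1 and a positive charge on N2. C1 is bonded to N2 and to C7, C7 carries a double bond to the terminal methylene carbon C5, and N2 has a triple bond to C9. On the right-hand side, both members are neutral five-membered rings. Going round the ring: C1, C7, C5, C9, N2, then back to C1. The new bond is C9-C5, which closes the ring. C1-C7 rises to a double bond and C7-C5 drops to a single bond. N2 and C9 share a triple bond on the left and a double bond on the right. No bond breaks as drawn. The changed group stands on C1 on both sides, directly on an atom whose bonds change. In the methoxy member, oxygen is the atom bonded to C1. In the 3-chlorophenyl member, a ring carbon is bonded to C1, and the chlorine stands further off, meta to that bond.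

Reactants and products keep the structures optimised at B3LYP-D3(BJ)/def2-SVP, where their harmonic frequencies are computed as well; one definition serves both members: right-hand side less left-hand side, taken between the reactant and the product, each at its lowest located minimum; which member has the lower, that is the more negative, reaction energy is said only for differences above 1.0 kcal/mol; the four reaction energies are computed at B3LYP-D3(BJ)/def2-SVP for the gas phase; each free energy is that of ideal gases at 1 atm and 298.15 K.

In electronic energy, -45.8 kcal/mol is computed as the reaction energy of the methoxy member, -42.9 kcal/mol as that of the 3-chlorophenyl member, so that the methoxy member lies 2.9 kcal/mol lower.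

In free energy the reaction energy of the methoxy member is -41.8 kcal/mol and that of the 3-chlorophenyl member -39.4 kcal/mol: a difference of 2.4 kcal/mol, and the methoxy member lies lower.

Subtracting the methoxy member's reaction energy from the 3-chlorophenyl member's gives the energy of a formal exchange: the 3-chlorophenyl member's reaction forwards, the methoxy member's backwards.

Between electronic energy and free energy the shifts in reaction energy are +4.0 kcal/mol for the methoxy member, +3.5 kcal/mol for the 3-chlorophenyl member; that takes the difference from +2.9 kcal/mol to +2.4 kcal/mol: a change of 0.5 kcal/mol.

Within the class (121 counted pairs from 108 reactions), the median shift of a reaction energy is 3.9 kcal/mol in size, the median change of a difference 0.7 kcal/mol; eight in ten differences change by 1.1 kcal/mol or less; a lower member can be named in electronic energy in 82 pairs: in free energy the same member is lower in 79, the other in none, and the call is too close in 3; this pair was itself counted for the class.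

For one more pair from the class, no correction is applied: the difference in electronic energy is taken over in free energy, and eight times out of ten that misses by 1.1 kcal/mol or less; of the 82 ranked pairs the ranking survives in 79; for a single reaction energy the median shift is 3.9 kcal/mol: at least twice a difference's 0.7 kcal/mol; whether the harmonic treatment is right in itself, these counts do not say.

In this pair the difference changes by 0.5 kcal/mol, within the rule's 1.1 kcal/mol; and the methoxy member keeps the lower reaction energy from electronic energy to free energy.

How often such an estimate holds was counted on some computed cases of the class; for further cases it may hold less often.

On the same geometries the more reliable ωB97M-V/def2-TZVP gives electronic reaction energies of -54.4 kcal/mol for the methoxy member and -52.2 kcal/mol for the 3-chlorophenyl member.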